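In `F[C:2][F:6].COC(=O)OC(C)(C)[C:9]#[CH:3]>>COC(=O)OC(C)(C)[C:9]1=[CH:3][C@@:2]1(F)[F:6]`, what becomes of C2-C3, C2-C9 and C3-C9, and what does each side of the step consist of?

As drawn, from left to right, this step is an addition of a singlet carbene to an alkyne (a cyclopropene forms).

C2-C3 and C2-C9 have to be made, and both are new on the product side: they run from the one carbon C2 to the two carbons of the alkyne. No bond is drawn as broken outright. C3-C9 is drawn as a triple bond on the reactant side and as a double bond on the product side. The reactant side holds two molecules. One, `F[C:2][F:6]`, is difluorocarbene, a neutral molecule whose carbon C2 is drawn with two bonds, each to a fluorine. The other, `[CH:3]#[C:9]C(C)(C)OC(=O)OC`, is a terminal alkyne. Its end carbon C3 carries a hydrogen, and its inner carbon C9 carries a tertiary carbon with two methyl groups and the oxygen of a methyl carbonate group. The two ends of C3-C9 are therefore unlike. The product side holds one molecule, `COC(=O)OC(C)(C)[C:9]1=[CH:3][C:2]1(F)[F:6]`, which contains a three-membered ring. In that molecule C2 is drawn with four single bonds, two of them the new ones. No atom on either side bears a formal charge.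

The level is B3LYP-D3(BJ)/def2-SVP in the gas phase, for geometries and harmonic frequencies too; both reaction energies are taken between the separate, relaxed molecules of the two sides, the reactant side's energy being taken off the product side's; the class is one in which two molecules become one; each species counts as an ideal gas at 1 atm, 298.15 K. The electronic reaction energy of this step, -59.1 kcal/mol, becomes -43.4 kcal/mol in free energy: the correction amounts to +15.7 kcal/mol. By itself the entropy term is +12.8 kcal/mol: of two molecules' translation and rotation only one molecule's is left in the product; the remaining +2.9 kcal/mol of the correction comes from zero-point energy and thermal enthalpy. Whatever the class, over 22,021 computed steps in which two molecules become one, the largest with 28 non-hydrogen atoms, the correction has a median of +18.1 kcal/mol, and four in five lie between +16.1 kcal/mol and +19.7 kcal/mol; so a step of no known class is estimated by its electronic reaction energy plus 18.1 kcal/mol, with 2.0 kcal/mol as the margin. That count is mostly of cycloadditions, though, and a whole class of any kind can lie outside its margin, often at about 15 kcal/mol. For the 239 steps counted in this class alone the correction has a median of +16.0 kcal/mol and spans +15.2 kcal/mol to +16.9 kcal/mol in four cases of five; the step told here stands inside that range. On a further step of the class the estimate of the reaction energy in free energy is its electronic reaction energy plus 16.0 kcal/mol, give or take 0.9 kcal/mol, as far as that range reaches from the median; neither margin says how accurate a reaction energy is at this level: each measures the spread of the correction. This step by the coarser rule: -41.0 kcal/mol, against -43.4 kcal/mol from the calculation, a gap of 2.4 kcal/mol, outside that rule's margin of 2.0 kcal/mol. The class's rule, worked likewise: -59.1 kcal/mol plus 16.0 kcal/mol gives -43.1 kcal/mol, 0.3 kcal/mol from the computed -43.4 kcal/mol, inside the class's margin of 0.9 kcal/mol; on this step the class's rule is the closer of the two. This step's electronic reaction energy is better taken from ωB97M-V/def2-TZVP, which on the same geometries gives -52.0 kcal/mol.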